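`O=C1CC[N+:7](=[CH2:6])[N-:4]1.COC(=O)O[CH:9]=[CH2:5]>>COC(=O)O[C@@H:9]1[N:4]2C(=O)CC[N:7]2[CH2:6][CH2:5]1`

`O=C1CC[N+:7](=[CH2:6])[N-:4]1.C[CH:9]=[CH2:5]>>C[C@@H:9]1[N:4]2C(=O)CC[N:7]2[CH2:6][CH2:5]1`

The two reactions shown share their class: either one, taken from left to right as drawn, is a 1,3-dipolar cycloaddition of an azomethine imine to an alkene.

The two reactions differ at one position: the methoxycarbonyloxy member has a methoxycarbonyloxy group on C9, and the methyl member has a methyl group there. On the left-hand side of each stands the same azomethine imine, a five-membered ring that holds two adjacent nitrogen atoms and a carbonyl group and carries an exocyclic methylene group. In that molecule, C6 is double-bonded to N7, which bears the positive formal charge, and N4, bonded to N7, bears the negative formal charge. Beside it stands the alkene, with C5 as its methylene end and C9 as the carbon that bears the group. The right-hand side of each reaction is one molecule, with two five-membered rings sharing the nitrogen-nitrogen bond. In both reactions, C6-C5 and N4-C9 form, each joining an atom of the azomethine imine to an atom of the alkene. C6-N7 drops to a single bond, C5-C9 drops to a single bond, and the formal charges on N4 and N7 are gone. The changed group sits directly on C9, an atom whose bonds change: on the left-hand side C9 is an alkene carbon, and on the right-hand side it is a ring carbon bonded to N4. The methoxycarbonyloxy member joins its group to C9 through an oxygen atom, the methyl member through a carbon atom.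

Reaction energies are ranked with their signs, the more negative being the lower, and not ranked at 1.0 kcal/mol or less apart; right-hand side less left-hand side, taken between the separate, relaxed molecules of the two sides: that is either member's reaction energy; reactants and products keep the structures optimised at B3LYP-D3(BJ)/def2-SVP, at whichever level their energy is computed; the four reaction energies are electronic energies, computed for the gas phase.

At M06-2X/def2-TZVP the methoxycarbonyloxy member shows a reaction energy of -44.0 kcal/mol, the methyl member one of -43.9 kcal/mol: too close to call, the difference being 0.1 kcal/mol.

The methoxycarbonyloxy member's reaction energy at ωB97M-V/def2-TZVP amounts to -47.8 kcal/mol, the methyl member's to -46.7 kcal/mol; the two differ by 1.1 kcal/mol, with the methoxycarbonyloxy member the lower.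

Run the methyl member's reaction forwards and the methoxycarbonyloxy member's backwards, on paper: the energy of that exchange is the methyl member's reaction energy less the methoxycarbonyloxy member's.

The methoxycarbonyloxy member's reaction energy shifts by -3.8 kcal/mol between M06-2X/def2-TZVP and ωB97M-V/def2-TZVP; the methyl member's shifts by -2.8 kcal/mol; the difference was +0.1 kcal/mol and becomes +1.1 kcal/mol: a change of 1.0 kcal/mol.

Within the class (288 counted pairs from 303 reactions), signs aside, the median is 2.9 kcal/mol for a reaction energy's shift and 0.2 kcal/mol for a difference's change, and 0.5 kcal/mol bounds the change in eight pairs out of ten; 196 pairs can be ranked at M06-2X/def2-TZVP, and at ωB97M-V/def2-TZVP the ranking is unchanged in 187, reversed in none and lost, as too close, in 9; the pairs counted for the class include this pair.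

Looking ahead to the next pair of this class, carry the difference at M06-2X/def2-TZVP over unchanged; eight times out of ten the difference at ωB97M-V/def2-TZVP lies within 0.5 kcal/mol of that; of the 196 ranked pairs the ranking survives in 187; a difference changes by 0.2 kcal/mol in the median, a reaction energy on its own shifts by 2.9 kcal/mol: at least twice as much; whether either level is right in itself, these counts do not say.

For this pair the rule is off by 1.0 kcal/mol, a miss outside the 0.5 kcal/mol that covers eight pairs in ten; at M06-2X/def2-TZVP no lower member can be named, while at ωB97M-V/def2-TZVP the methoxycarbonyloxy member lies lower.

How often such an estimate holds was counted on some computed cases of the class; for further cases it may hold less often.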